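Three bonds have to be made or broken in `C[C:8]1=[CH:7][CH2:4][CH:11]=[C:5](C(F)F)[CH2:1]1>>C[c:8]1[cH:7][cH:4][cH:11][c:5](C(F)F)[cH:1]1.[H][H]`: H4-H1 is made, and H4-C4 and C1-H1 are broken. As drawn, from left to right, this step is a loss of dihydrogen from a cyclohexa-1,4-diene to an arene. On the left stands a single molecule, a six-membered carbon ring with two double bonds, C7-C8 and C5-C11. The other two ring carbons, C1 and C4, stand opposite each other, and each carries two hydrogens, with H1 one of the pair on C1 and H4 one of the pair on C4. C1 lies between C8, which bears a methyl group, and C5, which bears a difluoromethyl group. C4 lies between C7 and C11, each of which bears one hydrogen. On the right stand two molecules: dihydrogen, whose atoms H4 and H1 come from C4 and C1, and the arene, a benzene ring with a methyl group on C8 and a difluoromethyl group on C5. C4-C7, C4-C11, C8-C1 and C1-C5, drawn as single bonds in the diene, gain double-bond character in the arene. Both levels are run on one set of geometries, from B3LYP-D3(BJ)/def2-SVP; the energies are electronic, in the gas phase; each reaction energy is taken between the separate, relaxed molecules of the two sides. For this step the calculation gives a reaction energy of 0.7 kcal/mol at B3LYP/def2-SVP and of 2.0 kcal/mol at B3LYP-D3(BJ)/def2-SVP; that is a shift of +1.3 kcal/mol. For this class (117 counted steps), shifts run from +1.2 kcal/mol to +1.9 kcal/mol in eight cases of ten, with a median of +1.3 kcal/mol; this step, one of those counted, lies inside that span. For a further step of this class, add 1.3 kcal/mol to the value at B3LYP/def2-SVP, and the result estimates its reaction energy at B3LYP-D3(BJ)/def2-SVP, usually to within 0.6 kcal/mol, as far as that span reaches from the median; that margin is on the change of level alone. On this step 0.7 kcal/mol plus 1.3 kcal/mol gives 2.0 kcal/mol, which is the value computed at B3LYP-D3(BJ)/def2-SVP to the tenth.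

How often such an estimate holds was counted on some computed cases of the class; for further cases it may hold less often.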